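`COc1ccc([C:8]2=[C:2](C(F)(F)F)[CH2:6][O:7][C:9](=O)[CH2:4]2)cc1>>COc1ccc([C:8]([C:2](C(F)(F)F)=[CH2:6])=[CH2:4])cc1.O=[C:9]=[O:7]`

`N#CC[C:8]1=[C:2](C(F)(F)F)[CH2:6][O:7][C:9](=O)[CH2:4]1>>N#CC[C:8]([C:2](C(F)(F)F)=[CH2:6])=[CH2:4].O=[C:9]=[O:7]`

The two reactions drawn here belong to one class: read from left to right, each is a retro-hetero-Diels-Alder loss of carbon dioxide from a 3,6-dihydro-2-pyranone to a diene.

Single change between the two: the group on C8. The 4-methoxyphenyl member has a 4-methoxyphenyl group there, the cyanomethyl member a cyanomethyl group, and everything else in the drawings is shared. Each reactant is a six-membered lactone ring, with the atoms in the order C9, O7, C6, C2, C8, C4. C9 is the carbonyl carbon, O7 the ring oxygen, C6 and C4 are methylene carbons, and C8-C2 is the ring's carbon-carbon double bond. C2 carries a trifluoromethyl group in both members.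

Same bond changes in both members: C4-C9 breaks and C6-O7 breaks, which opens the ring and splits it into two molecules. As drawn, no new link appears between atoms that were apart. The bonds that stay change their drawn order: C4-C8 rises to a double bond, C2-C6 rises to a double bond, C8-C2 drops to a single bond, and O7-C9 rises to a double bond.

Placement of the varied group, for later: C8 has no bond that breaks, but it is directly bonded to C4, one end of the breaking C4-C9 bond, and two of its ring bonds change order.

Products: carbon dioxide, built from C9, O7 and the carbonyl oxygen, and an open diene with C4 and C6 as its methylene ends, the varied group on C8 and the trifluoromethyl group on C2.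

Both members' barriers are counted from the reactant at its lowest located minimum; the geometries come from B3LYP-D3(BJ)/def2-SVP for both kinds of energy, the harmonic frequencies from the same level; a gap is called only where it is larger than 1.0 kcal/mol; the barriers are given at B3LYP-D3(BJ)/def2-SVP, in the gas phase, all of them; 298.15 K and 1 atm, ideal gas, are the conditions of the free energies.

The barriers in electronic energy are 36.9 kcal/mol for the 4-methoxyphenyl member and 40.3 kcal/mol for the cyanomethyl member: the two lie 3.4 kcal/mol apart, and the 4-methoxyphenyl member has the lower barrier.

In free energy the barrier is 35.0 kcal/mol for the 4-methoxyphenyl member and 38.7 kcal/mol for the cyanomethyl member, a gap of 3.7 kcal/mol with the 4-methoxyphenyl member as the lower.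

With the change of the kind of energy the 4-methoxyphenyl member's barrier moves by -1.9 kcal/mol and the cyanomethyl member's by -1.6 kcal/mol: the gap (the cyanomethyl member's barrier less the 4-methoxyphenyl member's) goes from +3.4 kcal/mol to +3.7 kcal/mol and so moves by 0.3 kcal/mol.

Taking the counted pairs of the class together, 387 pairs of 306 reactions, by size, the median move is 2.1 kcal/mol for a barrier and 0.5 kcal/mol for a gap, and eight gaps of ten move by 1.1 kcal/mol or less; among the 267 pairs with a called gap in electronic energy the order is the same in free energy for 242, the other way round for 1 and too close to call for 24; the count takes in this pair too.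

When a further pair of the class is taken up, the gap in electronic energy stands for the gap in free energy, give or take 1.1 kcal/mol in eight cases of ten; a single barrier is another matter: its median move, 2.1 kcal/mol, is at least twice the gap's, 0.5 kcal/mol; these numbers are on the change of the kind of energy alone, not on how true the harmonic treatment is.

Worked on this pair: a move of 0.3 kcal/mol, within the allowance of 1.1 kcal/mol; the 4-methoxyphenyl member has the lower barrier in electronic energy and in free energy alike: the order holds.

How often such an estimate holds was counted on some computed cases of the class; for further cases it may hold less often.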